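`C[C@@H:5]([CH:6]=[C:1](O)O)[NH2:7]`

Four atoms, C1, C6, C5 and N7, make up the ring of reacting atoms at the saddle point of this step: `C[C@@H:5]([CH:6]=[C:1](O)O)[NH2:7]>>C/[CH:5]=[CH:6]/[C:1](O)(O)[NH2:7]`.

This step is classed by the bonds that change in it: a carbon-nitrogen bond forms, a carbon-nitrogen bond breaks, a carbon-carbon single bond becomes a double bond and a carbon-carbon double bond becomes a single bond; the other members are steps that start from one molecule, taken from two public data sets and computed anew, that share this pattern. The sorting looks at the changing bonds and at which of them share an atom, at nothing beyond in the molecule; the members hold up to 9 non-hydrogen atoms.

What is the reactant? It is a chain of four carbons: a methyl carbon, C5, C6 and C1. C1 carries two hydroxyl groups and a double bond to C6. C6 bears one hydrogen. C5 is the stereocentre of the molecule: it holds the methyl group, one hydrogen and the amino group, whose nitrogen is N7.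

Which bonds change? The amino group changes its carbon: C5-N7 breaks and C1-N7 forms. Between these two ends, C1-C6 drops to a single bond and C5-C6 rises to a double bond.

What is new in the product? The new double bond is drawn trans, with the methyl group and C1 on opposite sides of it, and C5 now bears the methyl group and one hydrogen, with no stereocentre left there. C1 now bears an amino group beside its two hydroxyl groups, four single bonds in all.

In this class one molecule passes through the saddle point; level, geometries and harmonic frequencies: B3LYP-D3(BJ)/def2-SVP, gas phase; both barriers count from the minimum at the reactant end of the path. Vibrations keep half a quantum each even at absolute zero: the zero-point energy; its change on the way to the saddle point goes into the barrier. -2.6 kcal/mol: that is the correction of this step, whose barrier is 73.0 kcal/mol in electronic energy and 70.4 kcal/mol with zero-point energy. -1.8 kcal/mol is the median correction over 165 of the class's steps, and -2.9 kcal/mol to -1.1 kcal/mol holds four in five of them; the step told here lies inside that range. To estimate a further step of this class, take 1.8 kcal/mol off its electronic barrier and expect to be within 1.1 kcal/mol, as for at least four in five counted steps. Tried on this step: 73.0 kcal/mol with 1.8 kcal/mol taken off comes to 71.2 kcal/mol; the calculation gives 70.4 kcal/mol: 0.8 kcal/mol off, inside the margin.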